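Start from the drawn reaction, `[H]/[N:9]=[C:8](\N)[CH2:1][CH:6](N)[CH2:7]C>>N[C:8]([NH2:9])=[CH2:1].C/[CH:7]=[CH:6]\N`. C8 carries an amino group and is double-bonded to the imine nitrogen N9, which has one hydrogen of its own. C1 is a methylene linking C8 to C6. C6 carries the second amino group, and its neighbour C7 carries a methyl group and H7, the hydrogen that moves. The one reactant ends up as two molecules: one with both nitrogens on C8 and a methylene end at C1, the other with an amino group on C6 and a methyl group on C7.

Reading the bonds off the drawing: N9-H7 forms, C7-H7 breaks and C6-C1 breaks. C6-C7 rises to a double bond, C8-C1 rises to a double bond, and C8-N9 drops to a single bond, all in the same step. At the saddle point the reacting atoms N9, C8, C1, C6, C7 and H7 form a ring of six atoms.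

The saddle point and the minima on both sides were optimised at B3LYP-D3(BJ)/def2-SVP, and every other level here is a single point on those geometries. The two others are B3LYP/def2-SVP and ωB97M-V/def2-TZVP. What does going to each of them do to the barrier? How high is the barrier at each level? And what is the energy between the two ends of the path?

A convention for these notes: energies are given in electronic energy at B3LYP-D3(BJ)/def2-SVP in the gas phase, unless something else is named, and a barrier is counted from the minimum at the reactant end of the path.

Start with the shifts. In the calculation, going from B3LYP-D3(BJ)/def2-SVP to B3LYP/def2-SVP//B3LYP-D3(BJ)/def2-SVP, in electronic energy in the gas phase, moves the barrier, counted from the minimum at the reactant end of the path, by 0.7 kcal/mol, which counts as about the same. Next, on the same structures, going from B3LYP-D3(BJ)/def2-SVP to ωB97M-V/def2-TZVP//B3LYP-D3(BJ)/def2-SVP, in electronic energy in the gas phase, raises the barrier, counted from the minimum at the reactant end of the path, by 6.9 kcal/mol.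

Now the barriers themselves. Keeping the structures of the saddle point and of the minima on both sides as B3LYP-D3(BJ)/def2-SVP gave them, the barrier in electronic energy above the minimum at the reactant end of the path in the gas phase is 48.4 kcal/mol at B3LYP-D3(BJ)/def2-SVP, 49.1 kcal/mol at B3LYP/def2-SVP and 55.4 kcal/mol at ωB97M-V/def2-TZVP.

Now the energy between the ends of the path. Counting from end to end, the calculation has a reaction energy in electronic energy between the minima at the two ends of the path at B3LYP-D3(BJ)/def2-SVP in the gas phase that comes to 16.1 kcal/mol. Another single point on those minima yields a reaction energy in electronic energy between the minima at the two ends of the path at B3LYP/def2-SVP//B3LYP-D3(BJ)/def2-SVP in the gas phase that comes to 14.4 kcal/mol. And the remaining single point brings a reaction energy in electronic energy between the minima at the two ends of the path at ωB97M-V/def2-TZVP//B3LYP-D3(BJ)/def2-SVP in the gas phase that comes to 18.4 kcal/mol.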